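`C[CH2:7][CH:3](C[C:5](N)=[O:4])[OH:8]`

Four bonds have to be dealt with before anything else can be said. C7-C5 forms and O4-H8 forms; C3-C7 breaks and O8-H8 breaks. That list is read straight off the labelled reaction `C[CH2:7][CH:3](C[C:5](N)=[O:4])[OH:8]>>C[CH2:7][C:5](N)(C[CH:3]=[O:8])[OH:4]`.

What do the structures themselves tell? In the reactant `C[CH2:7][CH:3]([OH:8])C[C:5](N)=[O:4]` the carbon C3 carries the hydroxyl oxygen O8, whose hydrogen is H8, and it carries the methylene carbon C7 of the ethyl group. One unlabelled methylene group links C3 to the amide carbon C5, which is doubly bonded to O4. In the product `C[CH2:7][C:5](N)([OH:4])C[CH:3]=[O:8]` the ethyl group stands on C5, the former H8 stands on O4, and C3 is an aldehyde carbon. Along with the four bonds above, C3-O8 rises to a double bond and C5-O4 drops to a single bond. The six reacting atoms form a ring of six at the transition state.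

A drawing of arrows settles nothing about timing or cost. Three things have to be known. Where do the atoms stand, and what does the energy amount to, at the two ends of the stretch in which the bonds change? Does the hydrogen move with the ethyl group or apart from it? How high is the top, and where on the stretch does it lie?

No number means anything until its conventions are fixed. For the energies, the level is B3LYP-D3(BJ)/def2-SVP in the gas phase and the energies are given in electronic energy, unless something else is named; a barrier is counted from the minimum at the reactant end of the path. For the bonds, the bond orders are of Wiberg's kind, in the IAO basis.

Now the reactant end of the stretch. The things to look at there are the gap between C7 and C5, the gap between H8 and O4, and the state of the two old bonds. In the calculation, 1% into the stretch of the path in which the bonds change, the electronic energy at B3LYP-D3(BJ)/def2-SVP in the gas phase stands at 21.1 kcal/mol above the minimum at the reactant end of the path; C7-C5 is 2.59 Å long (bond order 0.01), O4-H8 is 1.67 Å long (0.12), C3-C7 is 1.74 Å long (0.92), O8-H8 is 0.98 Å long (0.75).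

Next comes the question of sequence. Two atoms change partners here, a hydrogen and a carbon, and the ring alone does not say how their moves are timed. For the two new bonds, along the path O4-H8 changes before C7-C5. What about the two bonds to hydrogen, one old and one new? The computed path shows that along the path O8-H8 and O4-H8 change together.

Where is the top? According to the calculation, the transition state comes at 52% of the stretch of the path in which the bonds change. How much does it cost to get there? The path's own profile has a 73.7 kcal/mol barrier in electronic energy above the minimum at the reactant end of the path at B3LYP-D3(BJ)/def2-SVP in the gas phase. A sceptic asks whether a second functional on the same geometries moves that figure, and the single-point result is a 79.2 kcal/mol barrier in electronic energy above the minimum at the reactant end of the path at ωB97M-V/def2-TZVP//B3LYP-D3(BJ)/def2-SVP in the gas phase.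

What remains is the product end. The same four distances are worth reading again, with an eye on the carbon that has changed its neighbour and on the hydrogen that has changed its oxygen. On the far side of the saddle point, 97% into the stretch of the path in which the bonds change, the electronic energy at B3LYP-D3(BJ)/def2-SVP in the gas phase stands at 45.4 kcal/mol above the minimum at the reactant end of the path; C7-C5 is 1.78 Å long (bond order 0.86), O4-H8 is 0.97 Å long (0.78), C3-C7 is 2.54 Å long (0.02), O8-H8 is 1.78 Å long (0.08).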